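What does it take to get from left to right in `CO[Si](OC)(OC)[C:3]([O:8][CH2:4][CH:6]=[CH2:2])=[CH2:5]>>CO[Si](OC)(OC)[C:3](=[O:8])[CH2:5][CH2:2][CH:6]=[CH2:4]`, and how much does the barrier depend on the level of theory?

Let us start with the bonds: C5-C2 has to form and O8-C4 has to break. Look at where these atoms sit. C5 is the methylene end of the double bond on C3, and C2 is the methylene end of the allyl chain on O8. C3 also carries the silicon with its three methoxy groups. Four other bonds change in the drawing: C3-O8 rises to a double bond and C5-C3 drops to a single bond, while C4-C6 rises to a double bond and C6-C2 drops to a single bond.

The step drawn here, read from left to right, is a Claisen-type [3,3]-sigmatropic rearrangement of an allyl vinyl or allyl aryl ether, sulfide or amine.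

At the saddle point the reacting atoms form a ring of six atoms, in a boat shape. The saddle point and the minima on both sides were optimised at B3LYP-D3(BJ)/def2-SVP in the gas phase, and each other level here is a single point on those geometries.

So two questions are open. How high is the saddle point above the reactant, and how far does that number differ from level to level?

For the energies, energies are given in electronic energy at B3LYP-D3(BJ)/def2-SVP in the gas phase and a barrier is counted from the reactant at its lowest located minimum, unless something else is named. Starting from the level of the optimisation, the calculation gives a barrier of 32.0 kcal/mol above the reactant at its lowest located minimum, in electronic energy at B3LYP-D3(BJ)/def2-SVP in the gas phase. The step as a whole comes with a -14.8 kcal/mol reaction energy between the reactant and the product, each at its lowest located minimum, in electronic energy at B3LYP-D3(BJ)/def2-SVP in the gas phase.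

Now turn to PBE0-D3(BJ)/def2-TZVP. On those same geometries the step shows a barrier of 34.9 kcal/mol above the reactant at its lowest located minimum, in electronic energy at PBE0-D3(BJ)/def2-TZVP//B3LYP-D3(BJ)/def2-SVP in the gas phase. For the reaction as a whole, the figure is a -14.6 kcal/mol reaction energy between the reactant and the product, each at its lowest located minimum, in electronic energy at PBE0-D3(BJ)/def2-TZVP//B3LYP-D3(BJ)/def2-SVP in the gas phase. Set against the starting value, from B3LYP-D3(BJ)/def2-SVP to PBE0-D3(BJ)/def2-TZVP//B3LYP-D3(BJ)/def2-SVP the barrier, counted from the reactant at its lowest located minimum, rises by 2.9 kcal/mol; both barriers are in electronic energy in the gas phase.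

The remaining level is ωB97M-V/def2-TZVP. On the same geometries the step comes with a barrier of 39.0 kcal/mol above the reactant at its lowest located minimum, in electronic energy at ωB97M-V/def2-TZVP//B3LYP-D3(BJ)/def2-SVP in the gas phase. The two ends of the step are separated by a -14.5 kcal/mol reaction energy between the reactant and the product, each at its lowest located minimum, in electronic energy at ωB97M-V/def2-TZVP//B3LYP-D3(BJ)/def2-SVP in the gas phase. Set against the same starting value, from B3LYP-D3(BJ)/def2-SVP to ωB97M-V/def2-TZVP//B3LYP-D3(BJ)/def2-SVP the barrier, counted from the reactant at its lowest located minimum, rises by 7.0 kcal/mol; both barriers are in electronic energy in the gas phase.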